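`c1coc([N+:2](=[CH2:7])[CH-:5]/[CH:4]=[CH:10]\[CH3:8])c1>>c1coc([N:2]([CH3:7])/[CH:5]=[CH:4]\[CH:10]=[CH2:8])c1`

`c1cncc([N+:2](=[CH2:7])[CH-:5]/[CH:4]=[CH:10]\[CH3:8])c1>>c1cncc([N:2]([CH3:7])/[CH:5]=[CH:4]\[CH:10]=[CH2:8])c1`

Read from left to right, both reactions drawn here are of one class: each is a [1,6] shift of hydrogen from a methyl group, cis to the dipole on the far carbon of the vinyl group, to the methylene end of a vinyl azomethine ylide, giving an N-methyl-1-aminodiene.

The single change is the ring on N2: in the 2-furyl member a five-membered furan ring, bonded through the carbon next to its ring oxygen; in the 3-pyridyl member a six-membered pyridine ring, bonded through a carbon one atom removed from its ring nitrogen. The rest of the two drawings is alike. Each reactant carries separated formal charges: N2 is positive and double-bonded to the methylene carbon C7, while C5, also on N2, is negative. From C5 the chain runs to C4, then across a double bond to C10, which carries the methyl carbon C8. In both members the H8-C7 bond forms and the H8-C8 bond breaks. In the chain, C8-C10 rises to a double bond, C4-C5 rises to a double bond and C10-C4 drops to a single bond. N2-C7 drops to a single bond. The ring sits on N2, and N2 is next to C7, the atom that gains a bond to H8. Each product is a neutral amine: N2 carries the ring, a methyl group made from C7, and a diene chain running from C5 to C8.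

The two barriers have the same kind of zero: the reactant at its lowest located minimum; the numbers compared are electronic energies at B3LYP-D3(BJ)/def2-SVP; which barrier is the lower is said only for gaps over 1.0 kcal/mol; one set of geometries, from the gas phase, serves both media.

In the gas phase one finds a barrier of 3.4 kcal/mol for the 2-furyl member and of 5.2 kcal/mol for the 3-pyridyl member; the 2-furyl member's is the lower by 1.8 kcal/mol.

In a conductor-like polarizable continuum model of acetonitrile, the 2-furyl member has a barrier of 4.0 kcal/mol and the 3-pyridyl member one of 5.3 kcal/mol: the 2-furyl member has the lower barrier, by 1.3 kcal/mol.

Between the gas phase and the conductor-like model of acetonitrile the two barriers move by +0.6 kcal/mol (the 2-furyl member) and +0.1 kcal/mol (the 3-pyridyl member); taken as the 3-pyridyl member's barrier less the 2-furyl member's, the gap is +1.8 kcal/mol in the gas phase and +1.3 kcal/mol in the conductor-like model of acetonitrile, a move of 0.5 kcal/mol.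

Across 41 counted pairs of 49 reactions in this class, a single barrier moves by a median of 0.4 kcal/mol, the gap of a pair by a median of 0.3 kcal/mol, signs left aside; eight of ten gaps stay within 0.5 kcal/mol; the order that is called in the gas phase, in 23 pairs, stands in the conductor-like model of acetonitrile in 22, is turned round in none and is too close to call in 1; the count takes in this pair too.

Turning to a further pair of the class, the gap in the gas phase carries over to the conductor-like model of acetonitrile as it is, within 0.5 kcal/mol in eight cases of ten; a single barrier moves further, though by less than twice as much: 0.4 kcal/mol in the median against 0.3 kcal/mol; the 0.5 kcal/mol comes from the spread of the gaps' moves and says nothing of the error of the continuum model.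

With 0.5 kcal/mol, the move of this pair's gap lies within the allowance of 0.5 kcal/mol; the pair's order holds: the 2-furyl member has the lower barrier in the gas phase and in the conductor-like model of acetonitrile.

How often such an estimate holds was counted on some computed cases of the class; for further cases it may hold less often.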